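Two bonds have to change in `[H]/N=C(/N)[NH:3][O:4][CH2:9]C>>[H]/N=C(/N)[N@H+:3]([O-:4])[CH2:9]C`: C9-N3 forms and C9-O4 breaks. The ethyl group, held through C9, leaves O4 and ends up on N3, the atom next to it, while N3 and O4 stay bonded to each other. The starting structure has no formal charges; the product carries a positive one on N3 and a negative one on O4. How high is the saddle point of this step, and how far does that number differ from one level to the next? And what separates the two ends of the path?

The saddle point and the minima on both sides were optimised at B3LYP-D3(BJ)/def2-SVP in the gas phase; B3LYP/def2-SVP and ωB97M-V/def2-TZVP enter as single points on those geometries. Unless something else is named, an energy here is an electronic energy at B3LYP-D3(BJ)/def2-SVP in the gas phase, and a barrier is counted from the minimum at the reactant end of the path.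

Two levels stand beside the geometry's own. The first keeps its basis set. Set against B3LYP-D3(BJ)/def2-SVP, B3LYP/def2-SVP//B3LYP-D3(BJ)/def2-SVP moves the barrier, counted from the minimum at the reactant end of the path, by 0.6 kcal/mol, which counts as about the same, both in electronic energy in the gas phase. The second brings another functional and another basis set. Set against B3LYP-D3(BJ)/def2-SVP, ωB97M-V/def2-TZVP//B3LYP-D3(BJ)/def2-SVP moves the barrier, counted from the minimum at the reactant end of the path, by 0.6 kcal/mol, which counts as about the same, both in electronic energy in the gas phase.

Now the height of the saddle point that carries C9 from O4 to N3. On the geometries optimised at B3LYP-D3(BJ)/def2-SVP, the saddle point's and those of the minima on both sides, the barrier in electronic energy above the minimum at the reactant end of the path in the gas phase comes to 75.3 kcal/mol at B3LYP-D3(BJ)/def2-SVP, 76.0 kcal/mol at B3LYP/def2-SVP and 74.7 kcal/mol at ωB97M-V/def2-TZVP.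

The two ends of the path remain to be set side by side, the uncharged reactant and the product with its two formal charges. In the calculation the step has a 17.4 kcal/mol reaction energy in electronic energy between the minima at the two ends of the path at B3LYP-D3(BJ)/def2-SVP in the gas phase. Next comes a 19.0 kcal/mol reaction energy in electronic energy between the minima at the two ends of the path at B3LYP/def2-SVP//B3LYP-D3(BJ)/def2-SVP in the gas phase. Last comes a 16.2 kcal/mol reaction energy in electronic energy between the minima at the two ends of the path at ωB97M-V/def2-TZVP//B3LYP-D3(BJ)/def2-SVP in the gas phase.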